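What has to happen to the atoms in `[H]/N=C(\N)[NH:8][O:7][CH:1](C)C>>[H]/N=C(\N)[N@@H+:8]([O-:7])[CH:1](C)C`, and how high is the barrier of this step?

C1-N8 has to be made and C1-O7 has to be broken. In this step a carbon-nitrogen bond forms and a carbon-oxygen bond breaks; the steps of its class, steps that start from one molecule, taken from two public data sets and computed anew, all share this pattern of bonds between the same elements. The class takes in which changing bonds share an atom and leaves out all else in a structure; in size the members go up to 10 non-hydrogen atoms.

Let us read the reactant from the drawing. It is a single neutral molecule, a guanidine with an isopropoxy group on one of its nitrogens. The central carbon carries three nitrogens: an imino nitrogen with its hydrogen, doubly bonded to that carbon; an amino group; and N8. N8 bears one hydrogen and is singly bonded to the central carbon and to O7. O7 has two neighbours, N8 and C1. C1 is a secondary carbon bearing one hydrogen and two methyl groups, and O7 is its one neighbour that is a heteroatom. The reacting atoms make a chain, N8, O7, C1, and the bond that forms joins the two ends of that chain.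

In the product, C1-N8 is the new bond. N8 now bears the isopropyl group, its hydrogen, the central carbon and O7: four bonds, a formal positive charge, and a configuration drawn as defined. O7 has N8 as its single neighbour and carries a formal negative charge.

The two barriers told here count from the minimum at the reactant end of the path; in this class one molecule passes through the saddle point; all at B3LYP-D3(BJ)/def2-SVP, geometries and harmonic frequencies too, as an ideal gas at 298.15 K and 1 atm. Zero-point energy, thermal enthalpy and entropy all change on the way up; the first two changes, and minus the temperature times the third, make the electronic barrier a free energy of activation. -2.0 kcal/mol: that is the correction of this step, whose barrier is 69.1 kcal/mol in electronic energy and 67.1 kcal/mol in free energy. In the 111 steps counted for this class the median correction is -1.6 kcal/mol, four in five from -2.4 kcal/mol to -0.5 kcal/mol; this step's correction lies inside that range. To estimate a further step of this class, take 1.6 kcal/mol off its electronic barrier and expect to be within 1.1 kcal/mol, as for at least four in five counted steps. 69.1 kcal/mol less 1.6 kcal/mol leaves 67.5 kcal/mol; computed: 67.1 kcal/mol; the gap, 0.4 kcal/mol, lies inside the margin.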